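Which bonds change in this step, and what does each molecule become?

Start with the groups drawn on the reacting atoms, in the reaction as a whole: `Brc1ccc([CH2:8][OH:5])cc1.C/[CH:2]=[N:3]/C>>Brc1ccc([CH:8]=[O:5])cc1.C[CH2:2][NH:3]C`. The step drawn here, read from left to right, is an uncatalysed transfer of two hydrogens from an alcohol to an imine. On the left, `Brc1ccc([CH2:8][OH:5])cc1` is the alcohol. Its carbon C8 is joined to a benzene ring that carries a bromine at the opposite ring position, and C8 bears the hydroxyl oxygen O5, with H5 on that oxygen, plus two hydrogens, one of them named H8. Its partner, `C/[CH:2]=[N:3]/C`, is the imine. The carbon C2 carries a methyl group and one hydrogen, the nitrogen N3 carries a second methyl group, and a double bond joins C2 to N3. On the right, `Brc1ccc([CH:8]=[O:5])cc1` is the aldehyde made from the alcohol, and C8 now bears O5 and one hydrogen. The other product, `C[CH2:2][NH:3]C`, is the amine made from the imine: C2 has two hydrogens and its methyl group, and N3 has the former H5 and its methyl group. H8 passes from C8 to C2: H8-C8 breaks and H8-C2 forms. H5 passes from O5 to N3: O5-H5 breaks and H5-N3 forms. C8-O5 rises to a double bond, and C2-N3 drops to a single bond.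

One set of geometries, optimised at B3LYP-D3(BJ)/def2-SVP, serves both levels; electronic energies in the gas phase are used throughout; a reaction energy is the difference between the separate, relaxed molecules of the two sides. From B3LYP-D3(BJ)/def2-SVP to B3LYP-D3(BJ)/def2-TZVP this step's reaction energy goes from -8.6 kcal/mol to -7.0 kcal/mol; that is a shift of +1.6 kcal/mol. Within the class, over 168 counted steps, the shift has its median at +2.1 kcal/mol; +1.2 kcal/mol to +3.2 kcal/mol holds eight of ten; this step is among those counted and lies inside that span. For a further step of this class, the reaction energy at B3LYP-D3(BJ)/def2-TZVP is estimated as the one at B3LYP-D3(BJ)/def2-SVP plus 2.1 kcal/mol, usually to within 1.1 kcal/mol, as far as that span reaches from the median; that margin is on the change of level alone. On this step: -8.6 kcal/mol plus 2.1 kcal/mol gives -6.5 kcal/mol; the calculation at B3LYP-D3(BJ)/def2-TZVP has -7.0 kcal/mol; the two values lie 0.5 kcal/mol apart, inside the margin.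

How often such an estimate holds was counted on some computed cases of the class; for further cases it may hold less often.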